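In the reaction `CC(C)Oc1ccccc1-[c:7]1[n:8][n:3][n:4](C)[n:5]1>>CC(C)Oc1ccccc1[C:7]#[N+:5][N-:4]C.[N:8]#[N:3]`, a methyl group sits on N4 and an aryl group on C7, while N3, N5 and N8 carry no substituent. The aryl group is a benzene ring, and on the ring carbon next to the one bonded to C7 stands an isopropoxy group, attached through its oxygen. The reactant is a neutral molecule with a five-membered ring of one carbon and four nitrogen atoms, linked by a single bond to the benzene ring. Within that ring, N4 has N3 and N5 as neighbours, C7 has N5 and N8, and N3 and N8 are bonded to each other. Two ring bonds break in this step, C7-N8 and N4-N3, which opens the ring and releases N3 and N8 as a molecule of dinitrogen, the two atoms now joined by a triple bond. In the other product, C7 and N5 are joined by a triple bond, N5 bears a formal positive charge and N4 a formal negative charge.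

35 reactions that we have computed ourselves make up a card (a summary in numbers, counted over reactions of one class) of this reaction's class: each is, as drawn, a loss of dinitrogen from a 2-substituted tetrazole to a nitrile imine; all of them start from a 2-methyl-5-phenyltetrazole with a group in the ortho position. Energies are electronic energies at ωB97M-V/def2-TZVP//B3LYP-D3(BJ)/def2-SVP in the gas phase; a barrier counts from the minimum at the reactant end of the path. Half of the card's barriers lie under 50.4 kcal/mol, half over it; the middle eight tenths reach from 49.3 kcal/mol to 51.1 kcal/mol. On its own members, one left out at a time, the card's estimate errs by 0.6 kcal/mol on the mean and stays within two kcal/mol for 100% of them. Without this reaction in the count the card's median, its estimate, is 50.4 kcal/mol. For this reaction the calculation gives a barrier of 48.9 kcal/mol. Of the card's barriers eight in ten fill a range, and this one lies under its lower end. At 1.5 kcal/mol too high, the estimate's miss is larger than the card's mean error of 0.6 kcal/mol. At the saddle point, the card has C7-N8 between 1.79 Å and 1.83 Å in eight of ten reactions and estimates 1.81 Å; calculated: 1.82 Å; the card has N4-N3 between 2.10 Å and 2.16 Å in eight of ten reactions and estimates 2.13 Å; calculated: 2.10 Å.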